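On the board we have a six-membered ring with two ring nitrogens, and the step in front of us is `Cc1cnc[c:9]([N:1]=[N+:8]=[N-:2])[n:5]1>>Cc1cnc[c:9]2[n:1][n:8][n:2][n:5]12`. The azide group sits on C9, N5 is the ring nitrogen right beside it, and a methyl group stands on the ring carbon at the other side of N5. The azide chain runs N1, N8, N2 outward from C9, with the positive formal charge on N8 and the negative one on N2. As drawn, the new bond N5-N2 forms, and a five-membered ring closes through C9, N1, N8, N2 and N5. The step drawn here, read from left to right, is an azide-tetrazole ring closure.

What would we expect from these structures alone? The forecaster reasoned that the azide would have to bend out of linearity on the way to the saddle point. It reasoned that the second ring nitrogen would deplete the lone pair on N5. The methyl group should help N5 only slightly. The forecaster guessed a figure for the barrier from these points. The forecaster reasoned that the closed form would gain a sigma bond and the stabilization of a new ring. It argued that the price would be the lost azide delocalization and, mistakenly, a positive formal charge on N5, which has no formal charge in the closed form as drawn. The forecaster expected the closed form to end below the azide in electronic energy.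

Let us fix our terms: here the level is ωB97M-V/def2-TZVP//B3LYP-D3(BJ)/def2-SVP in the gas phase, energies are told in electronic energy and a barrier is measured from the reactant at its lowest located minimum, save where something else is named. For the climb to the saddle point, the calculation finds a 20.3 kcal/mol barrier at ωB97M-V/def2-TZVP//B3LYP-D3(BJ)/def2-SVP in the gas phase, in electronic energy, above the reactant at its lowest located minimum. The blind forecast of 24.0 kcal/mol for the barrier in electronic energy above the reactant at its lowest located minimum at ωB97M-V/def2-TZVP//B3LYP-D3(BJ)/def2-SVP in the gas phase lies 3.7 kcal/mol over the calculated value.

We now walk through the kinds of energy for this one saddle point. Our next entry is a 19.8 kcal/mol barrier at ωB97M-V/def2-TZVP//B3LYP-D3(BJ)/def2-SVP in the gas phase, in electronic energy with zero-point energy, above the reactant at its lowest located minimum. Enthalpy brings a 19.2 kcal/mol barrier at ωB97M-V/def2-TZVP//B3LYP-D3(BJ)/def2-SVP in the gas phase, in enthalpy, above the reactant at its lowest located minimum. With free energy we write a 20.8 kcal/mol barrier at ωB97M-V/def2-TZVP//B3LYP-D3(BJ)/def2-SVP in the gas phase, in free energy (harmonic, 1 atm), above the reactant at its lowest located minimum. Treating the low modes separately, we get a 20.6 kcal/mol barrier at ωB97M-V/def2-TZVP//B3LYP-D3(BJ)/def2-SVP in the gas phase, in free energy (low modes after Grimme, 1 atm), above the reactant at its lowest located minimum.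

A standard state is the reference at which every species is taken to sit when a free energy is quoted, and for dissolved species that reference is a fixed concentration. On that footing we have a 20.8 kcal/mol barrier at ωB97M-V/def2-TZVP//B3LYP-D3(BJ)/def2-SVP in the gas phase, in free energy (harmonic, 1 M), above the reactant at its lowest located minimum. Its low-mode partner is a 20.6 kcal/mol barrier at ωB97M-V/def2-TZVP//B3LYP-D3(BJ)/def2-SVP in the gas phase, in free energy (low modes after Grimme, 1 M), above the reactant at its lowest located minimum.

Now we look at where the step leads. The path ends with a -4.6 kcal/mol reaction energy at ωB97M-V/def2-TZVP//B3LYP-D3(BJ)/def2-SVP in the gas phase, in electronic energy, between the minima at the two ends of the path. The geometry method gives a 0.9 kcal/mol reaction energy at B3LYP-D3(BJ)/def2-SVP in the gas phase, in electronic energy, between the minima at the two ends of the path. The two separate species show a -4.6 kcal/mol reaction energy at ωB97M-V/def2-TZVP//B3LYP-D3(BJ)/def2-SVP in the gas phase, in electronic energy, between the reactant and the product, each at its lowest located minimum. As for the energy of the closed ring, the blind forecast of -4.0 kcal/mol for the reaction energy in electronic energy between the reactant and the product, each at its lowest located minimum at ωB97M-V/def2-TZVP//B3LYP-D3(BJ)/def2-SVP in the gas phase lies 0.6 kcal/mol over the calculated value and counts as a hit.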